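`C/[N:7]=[N+:4](\C)[N-:6]C(=O)C(F)(F)F.C[Se][CH:3]=[CH2:9]>>C[Se][C@@H:3]1[N:7](C)[N:4](C)[N:6](C(=O)C(F)(F)F)[CH2:9]1`

`COC(=O)[N-:6]/[N+:4](C)=[N:7]/C.C[Se][CH:3]=[CH2:9]>>COC(=O)[N:6]1[N:4](C)[N:7](C)[C@@H:3]([Se]C)[CH2:9]1`

Read from left to right, both reactions drawn here are of one class: each is a 1,3-dipolar cycloaddition of an azimine to an alkene.

Same in both, the trifluoroacetyl member and the methoxycarbonyl member: the alkene, a vinyl unit with a methylseleno group on C3 and a bare methylene end at C9. Also the same: the three-nitrogen chain of the azimine. N7 carries a methyl group and is drawn double-bonded to N4. N4 carries the second methyl group and the formal positive charge. N6 carries the formal negative charge and an acyl group.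

Two bonds form in both members: N7-C3 and N6-C9. So each end nitrogen of the azimine picks up one carbon of the alkene. N7-N4 drops to a single bond, and C3-C9 drops to a single bond. No atom leaves either molecule.

The one change is the group on N6. In the trifluoroacetyl member it is a carbonyl bearing a trifluoromethyl group; in the methoxycarbonyl member, a carbonyl bearing a methoxy group. In both, the carbonyl carbon is bonded directly to N6, so the varied group sits on an atom that gains a bond.

Each product is a saturated ring of five atoms, running C3, N7, N4, N6, C9 and back to C3, with no formal charges left. C3 is a stereocentre bearing the methylseleno group, N7 and N4 each bear a methyl group, N6 bears the acyl group, and C9 is a ring methylene.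

No structure is optimised anew in the solvent model: the geometries are the gas-phase ones; no lower barrier is named where the two lie within 1.0 kcal/mol; a barrier means, for both members, the height above the separated molecules; every barrier below is an electronic energy at B3LYP-D3(BJ)/def2-SVP.

The barriers in the gas phase are 3.0 kcal/mol for the trifluoroacetyl member and 4.7 kcal/mol for the methoxycarbonyl member; the trifluoroacetyl member's is the lower by 1.7 kcal/mol.

In a conductor-like polarizable continuum model of acetonitrile, the trifluoroacetyl member has a barrier of 8.9 kcal/mol and the methoxycarbonyl member one of 9.8 kcal/mol: the two lie 0.9 kcal/mol apart, too close to call.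

Going from the gas phase to the conductor-like model of acetonitrile, the barrier of the trifluoroacetyl member moves by +5.9 kcal/mol, that of the methoxycarbonyl member by +5.1 kcal/mol; the methoxycarbonyl member's barrier less the trifluoroacetyl member's makes a gap of +1.7 kcal/mol before the change and of +0.9 kcal/mol after, a move of 0.8 kcal/mol.

With 133 pairs of 124 reactions of this class counted, 4.8 kcal/mol is the median size of a barrier's move and 1.0 kcal/mol that of a gap's; eight of ten gaps move by 1.9 kcal/mol or less; taken over the 78 pairs whose gap is called in the gas phase: the same order in the conductor-like model of acetonitrile in 51, the other order in 3, too close to call in 24; this pair is among those counted.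

Should a further pair of this class come up, the gap in the conductor-like model of acetonitrile is usually found within 1.9 kcal/mol of the gap in the gas phase; a barrier by itself moves by 4.8 kcal/mol in the median, at least twice as far as a gap (1.0 kcal/mol); these numbers leave aside how near the continuum model comes to the truth.

For this pair the gap's move is 0.8 kcal/mol: within the 1.9 kcal/mol that covers eight cases of ten; the trifluoroacetyl member has the lower barrier in the gas phase; in the conductor-like model of acetonitrile the two are too close to call.

How often such an estimate holds was counted on some computed cases of the class; for further cases it may hold less often.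

Outside that comparison, on the same geometries, the more reliable ωB97M-V/def2-TZVP gives gas-phase barriers of 11.4 kcal/mol for the trifluoroacetyl member and 11.5 kcal/mol for the methoxycarbonyl member. By those values the two barriers are too close to rank.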